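`C1CC(/[CH:5]=[S+:3]/[O-:1])C1.C[C:2]#[C:9]Br`

A cyclobutane ring and one hydrogen sit on C5, the carbon of the carbon-sulfur double bond, and S3, which has a formal positive charge, links C5 to O1, which has a formal negative charge. In the alkyne, a methyl group sits on C2 and a bromine atom on C9. The reaction as drawn is `C1CC(/[CH:5]=[S+:3]/[O-:1])C1.C[C:2]#[C:9]Br>>C[C:2]1=[C:9](Br)[C@H:5](C2CCC2)[S:3][O:1]1`. As drawn, from left to right, this step is a 1,3-dipolar cycloaddition of a sulfine (a thiocarbonyl oxide) to an alkyne.

Two bonds form, C5-C9 and O1-C2, so the atoms O1, S3, C5, C9 and C2 close into a five-membered ring. C5-S3 drops to a single bond, and C9-C2 drops to a double bond. The bromine atom stays on C9, the methyl group on C2 and the cyclobutane ring on C5. How high is the saddle point between these structures? From which starting point is that height counted, and how far does the number move when the method changes on the same geometries?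

What follows is electronic energy at ωB97M-V/def2-TZVP on geometries from B3LYP-D3(BJ)/def2-SVP in the gas phase wherever nothing else is named, with each barrier counted from the separated molecules. For the saddle point of this step, the calculation finds a barrier in electronic energy above the separated molecules at ωB97M-V/def2-TZVP//B3LYP-D3(BJ)/def2-SVP in the gas phase that comes to 20.4 kcal/mol. The same saddle point carries a barrier in electronic energy above the complex of the two partners at ωB97M-V/def2-TZVP//B3LYP-D3(BJ)/def2-SVP in the gas phase that comes to 25.0 kcal/mol. How far apart do the two zeros lie for the method that supplied the geometries? Counted from the complex of the two partners the barrier in electronic energy at B3LYP-D3(BJ)/def2-SVP in the gas phase is 7.9 kcal/mol higher than counted from the separated molecules. Keep basis-set superposition in mind: with a double-zeta basis, partners that sit close use each other's basis functions, so the complex and the saddle point both come out a few kcal/mol too low relative to the separated molecules.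

Now the structures stay and only the method changes. Keeping the structures of the saddle point and of the minima on both sides as B3LYP-D3(BJ)/def2-SVP gave them, the barrier in electronic energy above the separated molecules in the gas phase is 9.9 kcal/mol at B3LYP-D3(BJ)/def2-SVP, 19.2 kcal/mol at B3LYP/6-31G(d), 17.5 kcal/mol at PBE0-D3(BJ)/def2-TZVP and 20.4 kcal/mol at ωB97M-V/def2-TZVP. Each move away from the method of the geometries has its own size. In electronic energy in the gas phase, the change from B3LYP-D3(BJ)/def2-SVP to B3LYP/6-31G(d)//B3LYP-D3(BJ)/def2-SVP raises the barrier, counted from the separated molecules, by 9.3 kcal/mol. Likewise, in electronic energy in the gas phase, the change from B3LYP-D3(BJ)/def2-SVP to PBE0-D3(BJ)/def2-TZVP//B3LYP-D3(BJ)/def2-SVP raises the barrier, counted from the separated molecules, by 7.5 kcal/mol.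

The path then ends at the ring. The step has a reaction energy in electronic energy between the minima at the two ends of the path at B3LYP-D3(BJ)/def2-SVP in the gas phase that comes to -63.3 kcal/mol. The step shows a reaction energy in electronic energy between the minima at the two ends of the path at ωB97M-V/def2-TZVP//B3LYP-D3(BJ)/def2-SVP in the gas phase that comes to -54.8 kcal/mol.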